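How does the aryl radical in this molecule react with its own allyl group, and how large is the barrier?

Let us begin with the drawing: `c1(-c2nc([c:5]cn2)N(C(=O)NC(C)(C)C)C[CH:8]=[CH2:9])ccncc1>>c1c(-c2nc[c:5]3[C@H:8]([CH2:9])CN(c3n2)C(=O)NC(C)(C)C)ccnc1`. The radical centre is C5, a carbon of the pyrimidine ring. One neighbour of C5 is a ring carbon bearing a hydrogen. The other neighbour is the ring carbon that holds the urea nitrogen. That nitrogen carries the allyl group and a carbonyl group, and the carbonyl group leads on to the nitrogen with the tert-butyl group. In the allyl group, a methylene links the nitrogen to C8, which bears one hydrogen and is double-bonded to the terminal carbon C9.

Which bonds change? C8-C5 forms, and no bond breaks as drawn. C9-C8 becomes single, and in the product the radical centre is C9. The drawing shows a five-membered ring closure by an aryl radical onto an allyl group.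

How far apart are C8 and C5 in the transition state? The optimised structures show C8-C5 measuring 2.30 Å at the saddle point and a C8-C5 distance of 1.52 Å in the path's last minimum. And what of the double bond? For this bond the computation gives C9-C8 of length 1.32 Å at the reactant end, a C9-C8 distance of 1.34 Å at the saddle and a C9-C8 distance of 1.49 Å at the product end of the path.

Now for the energies. The origin of both energies and geometries is OrbMol v2, a neural network potential. Note that counting starts at the reactant-side minimum, in gas-phase electronic energy. How high is the climb? This step has a barrier of 3.9 kcal/mol. And where does the step finish? The calculation places it at a -35.1 kcal/mol reaction energy, between the path's two minima. The path was traced from a single starting conformer. The potential imitates ωB97M-V/def2-TZVPD.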